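For the step `C=[CH:5]/[N:8]=[C:4](/C)[N:2](C)O>>C=[CH:5][N:2](C)O.C[C:4]#[N:8]`, which bonds change, and what do two kinds of calculation on one set of geometries give for its barrier, beside the other steps of its class?

On the reacting atoms of the reactant `C=[CH:5]/[N:8]=[C:4](/C)[N:2](C)O` sit these groups: a methyl group on C4, a methyl group and a hydroxy group on N2, and on N8 a vinyl group, joined through its inner carbon C5. A carbon-nitrogen bond forms, two carbon-nitrogen bonds break and a carbon-nitrogen double bond becomes a triple bond: this pattern the step shares with the other members of its class, steps that start from one molecule, all from a public data set, all recomputed alike. The class takes in which changing bonds share an atom and leaves out all else in a structure; in size the members go up to 9 non-hydrogen atoms.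

The reactant is an amidine: C4 is double-bonded to N8 and single-bonded to N2. The products are the hydroxylamine `C=[CH:5][N:2](C)O` and acetonitrile, `C[C:4]#[N:8]`. In the step N2-C5 forms and C5-N8 breaks. N2-C4 breaks as well, and C4-N8 rises to a triple bond. N2 now bears the vinyl group where it bore C4, while C4 is the cyano carbon of acetonitrile, with N8 as the terminal nitrogen. At the saddle point N2, C4, N8 and C5 form a ring of four atoms.

The geometries come from B3LYP-D3(BJ)/def2-SVP; the barriers, electronic energies in the gas phase, count from the minimum at the reactant end of the path. -5.1 kcal/mol: by so much this step's barrier moves from B3LYP-D3(BJ)/def2-SVP, 70.0 kcal/mol, to ωB97M-V/def2-TZVP, 64.9 kcal/mol. For that change the class's median is -2.5 kcal/mol over 36 steps computed alike; eight of ten lie between -4.3 kcal/mol and +1.8 kcal/mol; this step lies under the lower end of that span. The class's median move, -2.5 kcal/mol, is smaller than the allowance, so it is the allowance that counts; what carries over to a next step computed alike is the barrier at B3LYP-D3(BJ)/def2-SVP plus the class's median, with an allowance of 4.3 kcal/mol, as an estimate of the barrier at ωB97M-V/def2-TZVP: the sum lay that near in eight of ten or more of the steps counted. Taken as it is, this step's barrier at B3LYP-D3(BJ)/def2-SVP misses the one at ωB97M-V/def2-TZVP by 5.1 kcal/mol; adding the median gives 67.5 kcal/mol and leaves 2.6 kcal/mol: within the allowance; the allowance is the longer of the span's two sides from the median, so a step beyond the end nearer the median can still lie within the allowance. This step is itself among the 36 steps counted.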